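`CC(C)(C)O[C:5](=[CH2:3])[CH2:1][S:6][C:2]#[N:7]>>CC(C)(C)O[C:5]([CH2:3][N:7]=[C:2]=[S:6])=[CH2:1]`

`O=C[C:5](=[CH2:3])[CH2:1][S:6][C:2]#[N:7]>>O=C[C:5]([CH2:3][N:7]=[C:2]=[S:6])=[CH2:1]`

Taken from left to right as drawn, the one reaction is a [3,3]-sigmatropic rearrangement of an allylic cyanate or thiocyanate to an isocyanate or isothiocyanate and so is the other.

In both the tert-butoxy member and the formyl member, the same six atoms carry the change, and on the left-hand side they form an open chain: the methylene end C3 is double-bonded to C5, C5 is bonded to the methylene carbon C1, C1 to S6, S6 to C2, and C2 to N7 by a triple bond. The left-hand side of each reaction is an allylic thiocyanate. The right-hand side is an allylic isothiocyanate, in which C2 stands between N7 and S6 with a double bond to each, and C1 is the methylene end. The right-hand side has the new bond N7-C3, and S6-C1 is gone. C2-S6 and C1-C5 are drawn single on the left and double on the right; N7-C2 is drawn triple on the left and double on the right, and C5-C3 double on the left and single on the right. The one group that differs stands on C5 on both sides: a tert-butoxy group, bonded through its oxygen, in the tert-butoxy member, and a formyl group, bonded through its carbon, in the formyl member. C5 is an atom with two bonds that change, C1-C5 and C5-C3, and it is bonded directly to C1 and C3, the carbons of the bond that is lost and of the bond that forms.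

A difference of 1.0 kcal/mol or less is too close to call; above that, the lower reaction energy is the more negative or less positive one; the structures of reactants and products were optimised once, in the gas phase, and both media use them; the four reaction energies are electronic energies, computed at B3LYP-D3(BJ)/def2-SVP; one definition serves both members: right-hand side less left-hand side, taken between the reactant and the product, each at its lowest located minimum. The reaction energies in the gas phase are -12.9 kcal/mol (the tert-butoxy member) and -10.1 kcal/mol (the formyl member): a difference of 2.8 kcal/mol, and the tert-butoxy member lies lower. In a conductor-like polarizable continuum model of toluene the tert-butoxy member shows a reaction energy of -11.6 kcal/mol, the formyl member one of -9.3 kcal/mol, so that the tert-butoxy member lies 2.3 kcal/mol lower. The formyl member's reaction energy less the tert-butoxy member's equals the energy of an exchange on paper, in which the formyl member's reaction runs forwards and the tert-butoxy member's backwards. From the gas phase to the conductor-like model of toluene, +1.3 kcal/mol is the shift of the tert-butoxy member's reaction energy and +0.8 kcal/mol that of the formyl member's; with its sign, the difference is +2.8 kcal/mol before and +2.3 kcal/mol after the change, 0.5 kcal/mol apart. For 205 pairs from 147 reactions of the class, this change of medium shifts a reaction energy by 1.5 kcal/mol and the difference within a pair by 0.2 kcal/mol, median sizes; in eight pairs out of ten the difference changes by at most 0.5 kcal/mol; a lower member can be named in the gas phase in 151 pairs: in the conductor-like model of toluene the same member is lower in 143, the other in none, and the call is too close in 8; this pair was itself counted. On a further pair from this class, take the difference in the conductor-like model of toluene to be its value in the gas phase: within 0.5 kcal/mol of that value eight times out of ten; of the 151 ranked pairs the ranking survives in 143; the 0.2 kcal/mol of a difference compares with 1.5 kcal/mol for a reaction energy on its own: at least double; whether the continuum model is right in itself, these counts do not say. Carried over unchanged, this pair's difference would be off by 0.5 kcal/mol, within the 0.5 kcal/mol allowed; the tert-butoxy member stays the lower member, in the gas phase and in the conductor-like model of toluene.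

How often such an estimate holds was counted on some computed cases of the class; for further cases it may hold less often.

B3LYP-D3(BJ)/def2-SVP puts the gas-phase reaction energies too low: on the same geometries ωB97M-V/def2-TZVP gives -5.2 kcal/mol for the tert-butoxy member and -1.9 kcal/mol for the formyl member.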